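`C[C:7](C)=[S+:6][O-:1].CC[C:3](C(=O)OC)=[CH2:9]>>CC[C@@:3]1(C(=O)OC)[C:7](C)(C)[S:6][O:1][CH2:9]1`

`C[C:7](C)=[S+:6][O-:1].COC(=O)[C:3](SC)=[CH2:9]>>COC(=O)[C@:3]1(SC)[C:7](C)(C)[S:6][O:1][CH2:9]1`

One class holds both reactions shown: taken from left to right as drawn, either one is a 1,3-dipolar cycloaddition of a sulfine (a thiocarbonyl oxide) to an alkene.

Same in both reactions: the left-hand side holds the sulfine, where C7 carries two methyl groups and is doubly bonded to S6, with a positive formal charge on S6 and a negative one on O1. Next to it stands an alkene with a C3-C9 double bond: C9 is a methylene end, and C3 carries the methoxycarbonyl group. The right-hand side of each reaction is a single neutral molecule with a ring of five atoms, running C3, C7, S6, O1, C9 and back to C3. Two bonds form: C7-C3 and O1-C9. C7-S6 drops to a single bond, and C3-C9 drops to a single bond. The formal charges on S6 and O1 are gone. The one group that is changed stands on C3: the ethyl member has an ethyl group there, the methylthio member a methylthio group, attached through its sulfur. That sulfur is a second one in the molecule, outside the ring; S6 is the ring sulfur. On the left-hand side the group is on an end of the alkene double bond. On the right-hand side it is on the ring carbon C3, now bonded to C7 and C9. Either way it stands directly on an atom whose bonds change.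

One definition serves both members: right-hand side less left-hand side, taken between the separate, relaxed molecules of the two sides; structures are not part of the comparison: reactants and products are those optimised at B3LYP-D3(BJ)/def2-SVP for both levels; lower means further towards the negative; at 1.0 kcal/mol or less apart, two reaction energies are too close to call; the four reaction energies are electronic energies, computed for the gas phase.

At M06-2X/def2-TZVP, -27.2 kcal/mol is computed as the reaction energy of the ethyl member, -26.0 kcal/mol as that of the methylthio member: a difference of 1.2 kcal/mol, and the ethyl member lies lower.

At ωB97M-V/def2-TZVP the reaction energy of the ethyl member is -27.2 kcal/mol and that of the methylthio member -26.2 kcal/mol; neither is named as the lower, since 1.0 kcal/mol is too close to call.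

Subtracting the ethyl member's reaction energy from the methylthio member's gives the energy of a formal exchange: the methylthio member's reaction forwards, the ethyl member's backwards.

The shifts from M06-2X/def2-TZVP to ωB97M-V/def2-TZVP are 0.0 kcal/mol (the ethyl member) and -0.2 kcal/mol (the methylthio member); the difference reads +1.2 kcal/mol at M06-2X/def2-TZVP and +1.0 kcal/mol at ωB97M-V/def2-TZVP and so changes by 0.2 kcal/mol.

The count for this class covers 480 pairs built from 376 reactions: 0.3 kcal/mol is the median size of a difference's change, 0.6 kcal/mol that of a reaction energy's shift; in eight pairs out of ten the change is 0.7 kcal/mol or less; ranking is possible at M06-2X/def2-TZVP for 354 pairs: at ωB97M-V/def2-TZVP the ranking comes out the same in 334, opposite in none, too close to call in 20; that count includes this pair.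

If a further pair from the class is to be judged, estimate the difference at ωB97M-V/def2-TZVP by the one at M06-2X/def2-TZVP; eight times out of ten the two lie within 0.7 kcal/mol; in 334 of the 354 ranked pairs the lower member stays the same; single reaction energies are shifted at least twice as much, 0.6 kcal/mol against 0.3 kcal/mol in the median; whether either level is right in itself, these counts do not say.

The rule, applied to this pair, misses by 0.2 kcal/mol, within the 0.7 kcal/mol allowed; and a ranking is possible at M06-2X/def2-TZVP (the ethyl member lower) but not at ωB97M-V/def2-TZVP.

How often such an estimate holds was counted on some computed cases of the class; for further cases it may hold less often.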